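The reactant `[H]/[N:3]=[C:9](\N)C[C:8](=O)[NH:7]N` is an open chain. At one end stands an amidine carbon, C9, which carries an amino group and a double bond to the imine nitrogen N3, itself bearing one hydrogen. A methylene group links C9 to the carbonyl carbon C8. C8 is bonded to the nitrogen N7, and N7 carries a hydrogen and a terminal amino group. In the product `N[NH:7][NH:3][C:9]1(N)C[C:8]1=O` the methylene carbon, C8 and C9 make up a three-membered ring with the carbonyl oxygen still on C8. The ring carbon C9 keeps its amino group and holds a chain of three nitrogen atoms that starts at N3. Reading one structure against the other, C8-C9 forms, N7-N3 forms and N7-C8 breaks, while C9-N3 drops to a single bond. The four reacting atoms C8, C9, N3 and N7 form a ring of four at the transition state.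

From the structures one would expect a demanding step. The forecaster reasoned that C9 is an electrophilic carbon, so that closing the ring would require pushing electron density out of the double bond onto N3. The forecaster argued that a strong bond at the carbonyl carbon would be traded for a weak bond between two nitrogen atoms. The forecaster judged that the small ring ketone and the chain of three nitrogens should both be high in energy. The product was therefore expected to lie high above the reactant, and the transition state was expected to be late and the barrier very high. On the sequence, the forecaster thought that N7 could not attach to N3 while still tied to the carbonyl carbon. It expected the loosening at the carbonyl carbon to come earlier and the joining of the two nitrogens to be completed afterwards. The path would then run in two stages with a second phase beyond the single transition state.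

Two conventions are needed to follow the path: what follows is electronic energy at B3LYP-D3(BJ)/def2-SVP in the gas phase wherever nothing else is named, with each barrier counted from the minimum at the reactant end of the path, and the bond orders are of Wiberg's kind, in the IAO basis and the charges are IAO charges. The place to look at is the top of the profile, where all three distances in the four-membered arrangement can be read side by side: 38% into the stretch of the path in which the bonds change, the electronic energy at B3LYP-D3(BJ)/def2-SVP in the gas phase stands at 117.5 kcal/mol above the minimum at the reactant end of the path; C8-C9 is 1.67 Å long (bond order 0.60), N7-N3 is 1.76 Å long (0.66), N7-C8 is 1.59 Å long (0.75). For the climb the calculation gives a barrier of 117.5 kcal/mol in electronic energy above the minimum at the reactant end of the path at B3LYP-D3(BJ)/def2-SVP in the gas phase. A second level on the same geometry gives a barrier of 118.2 kcal/mol in electronic energy above the minimum at the reactant end of the path at ωB97M-V/def2-TZVP//B3LYP-D3(BJ)/def2-SVP in the gas phase. On the height, the blind forecast of 65.0 kcal/mol for the barrier in electronic energy above the minimum at the reactant end of the path at B3LYP-D3(BJ)/def2-SVP in the gas phase came out 52.5 kcal/mol too low. On the position of the saddle point, the blind forecast that the transition state would be late does not hold: judged by how far the bond changes have come, the transition state is central.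

How far along is each of the changing bonds at that saddle point? In the calculation at the transition state, C8-C9 and N7-N3 are about equally far along, and N7-N3 is further along than N7-C8 at the transition state. On the sequence along the whole path, the blind forecast that N7-C8 would change before N7-N3 along the path has the numbers leaning against it: at the transition state they put N7-N3 ahead, though the lead is not large enough on every measure for a firm call. On the number of phases, the forecast that the path would run in two stages does not hold: along the path the bonds change in one stage.

What remains is the product end of the stretch, where the thing to look at is the separation of N7 from the carbonyl carbon: 99% into the stretch of the path in which the bonds change, the electronic energy at B3LYP-D3(BJ)/def2-SVP in the gas phase stands at 94.2 kcal/mol above the minimum at the reactant end of the path; C8-C9 is 1.50 Å long (bond order 0.90), N7-N3 is 1.43 Å long (0.98), N7-C8 is 2.25 Å long (0.13).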